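The step as drawn, with a furan ring at one end of the chain and a methyl group next to the diazo unit: `C[C:5](/[CH:8]=[N:1]/c1ccco1)=[N+:6]=[N-:9]>>C[c:5]1[cH:8][n:1](-c2ccco2)[n:9][n:6]1`. As drawn, from left to right, this step is a ring closure of an alpha-diazoimine to a 1,2,3-triazole. The reactant is an open chain that runs N1, C8, C5, N6, N9. N1 is the imine nitrogen and carries the furan ring, joined through the ring carbon next to the furan oxygen. C8 is the imine carbon; it bears one hydrogen and is double-bonded to N1. C5 is the diazo carbon; it bears the methyl group, is singly bonded to C8 and double-bonded to N6. N6 is the central diazo nitrogen with a formal plus charge, and N9 is the terminal nitrogen with a formal minus charge. N1-N9 is the one bond that forms, joining the imine nitrogen to the end of the diazo unit. The product is a five-membered ring of three nitrogens and two carbons. N1-C8 and C5-N6 drop to single bonds, C8-C5 rises to a double bond, and both formal charges are gone. N1 now bears three bonds: to C8, to N9 and to the furan ring. One level throughout, B3LYP-D3(BJ)/def2-SVP, gas phase, geometries and harmonic frequencies included; in this class one molecule passes through the saddle point; each barrier is taken from the minimum at the reactant end of the path. Vibrations keep half a quantum each even at absolute zero: the zero-point energy; its change on the way to the saddle point goes into the barrier. This step's barrier goes from 8.5 kcal/mol in electronic energy to 8.3 kcal/mol with zero-point energy: by -0.2 kcal/mol. Counted over 38 of the class's steps, the correction has a median of -0.2 kcal/mol; the middle four fifths reach from -0.3 kcal/mol to -0.1 kcal/mol; the step told here lies inside that range. On a further step of the class take 0.2 kcal/mol off the electronic barrier and keep a margin of 0.1 kcal/mol: that held in at least four of five counted steps. On this step the rule predicts 8.3 kcal/mol, the calculation finds 8.3 kcal/mol, 0.0 kcal/mol away, inside the margin.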